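Let us begin with what the forecaster could see: the two structures, the bonds that change, the level and the medium, and none of the numbers of the calculation. On the board we write the step as drawn: `C[CH:7](C)[C:3](=O)O.N[CH:9]=[O:1]>>C[CH:7](C)[CH:9](N)[O:1][C:3](=O)O`. Partner A is `C[CH:7](C)[C:3](=O)O`, which bears C3 and C7, and partner B is `N[CH:9]=[O:1]`, which bears O1 and C9. C3 is the carboxyl carbon of partner A, and C7 is the isopropyl carbon bonded to it. C9 of partner B carries the amino group and is double-bonded to O1. Reading across the arrow, C3-O1 forms, C7-C9 forms, C7-C3 breaks, and C9-O1 drops to a single bond. At the transition state the reacting atoms C3, O1, C9 and C7 form a ring of four atoms.

From these structures the forecaster reasoned that the isopropyl group migrates from one carbon to the other across the forming carbon-oxygen bond. The forecaster thought the amino group would make C9 a poor acceptor for the migrating carbon. It reasoned that no leaving group would assist the breaking of the sigma bond in the four-membered arrangement. The forecaster concluded that the barrier from the complex would lie above anything thermally accessible.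

The forecaster argued that the carboxyl oxygens on C3 would stabilize the developing electron deficiency as O1 approaches. It expected the forming C3-O1 bond to be fairly advanced at the transition state. It expected C7-C9 to lag and to remain long. The forecaster reasoned that bond making and bond breaking would stand at comparable stages. It assumed a product not strongly downhill, and it concluded that the transition state would be central.

Now we turn to the calculation, and we start with the geometry. The transition state has a single imaginary frequency of 670i cm-1. Of the stretching of the three forming and breaking bonds in the imaginary mode, C7-C3 makes up 49%.

We take the new carbon-carbon bond next. Against C7-C9 at 1.54 Å at the product end of the path, the transition state has C7-C9 at 2.35 Å at the transition state. The forecast of 2.15 Å for C7-C9 is 0.20 Å shorter than the calculated value.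

For the other new bond we have C3-O1 at 1.32 Å at the product end of the path and C3-O1 at 1.53 Å at the transition state. The forecast of 1.85 Å for C3-O1 is 0.32 Å longer than the calculated value. The bond that breaks shows C7-C3 at 1.52 Å at the reactant end of the path and C7-C3 at 2.09 Å at the transition state.

Now for the energy of this arrangement. Energies are given in electronic energy at ωB97M-V/def2-TZVP//B3LYP-D3(BJ)/def2-SVP in the gas phase, unless something else is named, and a barrier is counted from the complex of the two partners. Splitting the climb by partner, we note that the 72.3 kcal/mol of electronic energy to distort partner A, the 12.1 kcal/mol of electronic energy to distort partner B and the electronic interaction energy of -5.6 kcal/mol between them add up to the barrier of 78.8 kcal/mol in electronic energy above the separated molecules at B3LYP-D3(BJ)/def2-SVP in the gas phase. The step as a whole has a reaction energy of 3.2 kcal/mol in electronic energy between the minima at the two ends of the path at ωB97M-V/def2-TZVP//B3LYP-D3(BJ)/def2-SVP in the gas phase. Now the climb itself: the calculation gives an 88.2 kcal/mol barrier in electronic energy above the complex of the two partners at ωB97M-V/def2-TZVP//B3LYP-D3(BJ)/def2-SVP in the gas phase. The blind forecast of 62.0 kcal/mol for the barrier in electronic energy above the complex of the two partners at ωB97M-V/def2-TZVP//B3LYP-D3(BJ)/def2-SVP in the gas phase lies 26.2 kcal/mol under the calculated value.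

One question remains on the board: what does the electronic structure look like at the top of this climb? For this question, charges are IAO charges and bond orders are Wiberg bond orders in the IAO basis, at B3LYP-D3(BJ)/def2-SVP. Across the ring we count a bond order of 0.23 for C7-C9 at the transition state, a bond order of 0.66 for C3-O1 and a bond order of 0.41 for C7-C3. The carbonyl bond of partner B carries a bond order of 1.18 for C9-O1.

Charge moves between the partners as well: partner A has taken up 0.28 e of charge at the transition state, and partner B has given up 0.28 e of charge at the transition state. On C7 we find a charge of -0.12 e on C7 at the reactant end of the path and a charge of -0.27 e on C7 at the transition state.

Each bond can now be placed on its own scale. C7-C9 has covered 24% of the way to its product bond order, and C3-O1 has covered 60% of the way to its product bond order. On the same scale, C7-C3 has covered 57% of the way to its product bond order. Along the path the bonds change in one stage, with a synchronicity of 0.76 at the transition state. The three forming and breaking bonds have made 47% of their change in bond order on average at the transition state. The blind forecast that the transition state would be central holds: this is a central transition state.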